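What can I read off this step from its two structures alone?

Start with the groups on the reacting atoms in the reaction as drawn, `C[SiH:8](C)[C:3](c1ccncc1)=[O:2]>>C[SiH:8](C)[O:2][C:3]c1ccncc1`: Si8 carries two methyl groups and a hydrogen, and C3 carries a pyridine ring. As drawn, from left to right, this step is a 1,2-shift of silicon from carbon to oxygen in an acylsilane.

The left-hand molecule has silicon bonded directly to the carbonyl carbon C3, which holds O2 by a double bond. The pyridine ring has six members, and its nitrogen stands opposite the ring carbon bonded to C3. The right-hand molecule is an isomer of the left-hand one, with one molecule on each side of the arrow. In it, O2 stands between Si8 and C3, joining silicon to carbon through oxygen.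

Now take the bonds one at a time. Si8-O2 is the new bond on the product side. Si8-C3 is gone. C3-O2 drops to a single bond. As drawn, C3 then has only two bonds, one to O2 and one to the ring, and it bears no hydrogen, which makes it a carbene carbon. Neither structure carries a formal charge. Silicon has four bonds on each side, with oxygen in the place that carbon held.

Energies, geometries and harmonic frequencies alike come from B3LYP-D3(BJ)/def2-SVP, gas phase; a reaction energy here is the product side's energy less the reactant side's, taken between the reactant and the product, each at its lowest located minimum; in this class one molecule becomes another.

For this step the calculation gives a reaction energy of 31.2 kcal/mol in electronic energy and of 30.4 kcal/mol with zero-point energy: its correction is -0.8 kcal/mol.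

The correction is a change in zero-point energy, the energy that every vibration keeps even at absolute zero: no molecule is gained or lost here, so the correction reflects stiffer or softer vibrations, not more or fewer of them.

Across all classes, over 14,077 computed steps in which one molecule becomes another (none larger than 26 non-hydrogen atoms), 0.0 kcal/mol is the median correction, and from -0.9 kcal/mol to +1.8 kcal/mol lie four in five; without a class to go by, the estimate is the electronic reaction energy itself, give or take 1.8 kcal/mol.

The 105 steps counted for this class have their median correction at -0.7 kcal/mol, and four in five of the corrections lie between -0.9 kcal/mol and -0.3 kcal/mol; this step lies inside that range.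

The reaction energy with zero-point energy of a further step of this class is estimated by its electronic reaction energy less 0.7 kcal/mol, the margin being 0.4 kcal/mol, as far as that range reaches from the median; such a margin covers the correction alone and says nothing of how accurate either reaction energy is.

Here the rule by the count of molecules leaves 31.2 kcal/mol as it stands, and the calculation gives 30.4 kcal/mol: a gap of 0.8 kcal/mol, inside that rule's margin of 1.8 kcal/mol.

By the class's median, 31.2 kcal/mol less 0.7 kcal/mol, the estimate for this step is 30.5 kcal/mol: a gap of 0.1 kcal/mol to the computed 30.4 kcal/mol, inside the class's margin of 0.4 kcal/mol; the nearer estimate is the class's.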